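On seeing the structures, the forecaster reasoned that an ylide with two carbon ends flanking a positively charged nitrogen would add across the triple bond of the bromoalkyne in a single event. The drawn equation is `C/[N+:4]([CH2-:8])=[CH:5]/C#N.Br[C:2]#[CH:1]>>C[N:4]1[CH2:8][CH:1]=[C:2](Br)[C@@H:5]1C#N`. C5-C2 forms and C8-C1 forms, and the product holds a five-membered ring.

Which of the two contacts would be the tighter one? The forecaster argued that the methylene end C8 would carry the greater part of the negative charge and would be the more nucleophilic and more open terminus. It reasoned that the cyano group on C5 would draw charge away from that carbon. On the alkyne, the forecaster judged that the unsubstituted C1 should be the cleanest site for the attacking methylene, so that the two substituted carbons would meet across the wider gap. The C8-C1 distance was therefore expected to be clearly the shorter of the two.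

How high would the climb be, and where on the path would its top lie? The forecaster thought that ylides of this kind should react over low barriers. It reasoned that the cyano group would temper the ylide and that the bromoalkyne would be only a middling partner, so that the barrier should remain noticeable. The forecaster argued that trading pi bonds for two sigma bonds should release a great deal of energy, and it expected the transition state to come early for that reason.

Now the calculation. To fix the names, partner A is `[CH2-:8]/[N+:4](C)=[CH:5]\C#N`, which bears N4, C5 and C8, and partner B is `[CH:1]#[C:2]Br`, which bears C1 and C2.

What does the saddle point look like? The optimised structure has a single imaginary frequency of 322i cm-1, and it shows a C5-C2 distance of 2.53 Å at the transition state. The forecast of 2.50 Å for C5-C2 came out 0.03 Å too short, which counts as a hit.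

The other forming contact is that of the methylene end. Here the same structure has a C8-C1 distance of 2.45 Å. On this second distance, the forecast of 2.25 Å for C8-C1 came out 0.20 Å too short.

How do the two contacts compare in bond order? A word on terms comes beforehand: by bond order is meant the Wiberg bond order in the IAO basis, by charge the IAO charge, at B3LYP-D3(BJ)/def2-SVP. At the saddle point the bond order of C5-C2 at the transition state, 0.18, and that of C8-C1, 0.22, are about the same. In the motion across the top, of the stretching of the two forming bonds in the imaginary mode, C5-C2 makes up 51%.

How far has the system travelled by then? Counted over both contacts, the two forming bonds have made 19% of their change in bond order on average at the transition state. Regarding the place of the saddle point on the path, the blind forecast that the transition state would be early holds: the transition state is early.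

Does charge move between the molecules? In the computed charges, partner A has given up 0.12 e of charge at the transition state. Among the frontier orbitals, the gap from the HOMO of partner B to the LUMO of partner A at B3LYP-D3(BJ)/def2-SVP, 6.0 eV, is larger than the gap from the HOMO of partner A to the LUMO of partner B at B3LYP-D3(BJ)/def2-SVP, 5.3 eV.

What remains is the energy, and a convention is needed for it: unless something else is named, an energy here is an electronic energy at ωB97M-V/def2-TZVP on geometries from B3LYP-D3(BJ)/def2-SVP in the gas phase, and a barrier is counted from the separated molecules. The ring closure comes with a reaction energy of -82.0 kcal/mol in electronic energy between the separate, relaxed molecules of the two sides at ωB97M-V/def2-TZVP//B3LYP-D3(BJ)/def2-SVP in the gas phase.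

What does bending the two molecules into their saddle-point shapes cost? In the decomposition, the 5.5 kcal/mol of electronic energy to distort partner A, the 8.0 kcal/mol of electronic energy to distort partner B and the electronic interaction energy of -12.7 kcal/mol between them add up to the barrier of 0.8 kcal/mol in electronic energy above the separated molecules at B3LYP-D3(BJ)/def2-SVP in the gas phase.

Finally the height of the climb itself. The calculation gives a barrier in electronic energy above the separated molecules at ωB97M-V/def2-TZVP//B3LYP-D3(BJ)/def2-SVP in the gas phase that comes to 3.1 kcal/mol. The blind forecast of 9.0 kcal/mol for the barrier in electronic energy above the separated molecules at ωB97M-V/def2-TZVP//B3LYP-D3(BJ)/def2-SVP in the gas phase came out 5.9 kcal/mol too high.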